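Every bond survives this step, and both ends are the same drawing: `c1cc(/N=C(c2ccccc2)/N=[C:2](\[S:5]C)[N:8]2[CH2:7][CH2:1][CH2:3][CH2:4][CH2:6]2)ccc1Cl`. The ring is a piperidine whose nitrogen N8 is bonded to C2, and C2 also carries a methylthio group through S5 and an imine nitrogen. That imine arm runs on to a carbon with a phenyl ring and a second imine nitrogen bearing a chlorophenyl ring. The atoms that move are the ring itself, the chain N8-C6-C4-C3-C1-C7 closing back on N8. The motion is a piperidine ring moving out of its chair. These notes cover one step along that path. A neural network potential named OrbMol v2 produced the geometries and energies.

The forecaster saw no substituents on the ring carbons and treated the motion as the basic chair-to-twist-boat change of a saturated ring, adjusted for the nitrogen. The route was taken through a half-chair-like region, where the torsions around C3, C1 and C4 eclipse, and that eclipsing was held to set the barrier. N8 was judged nearly flat, its lone pair delocalising into C2, and placing such an atom at the most planar part of the half-chair looked cheaper than forcing a tetrahedral carbon there. The methylthio group and the imine arm seemed to crowd C6 and C7 in the chair, and twisting the ring or rotating C2 a little promised relief, which tipped the balance modestly toward the twist-boat. The distant aryl groups were written off as spectators, apart from small dispersion effects. The forecaster therefore settled on a barrier and a twist-boat energy a bit lower than in the parent carbocycle.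

Now the calculated path. The two minima are a chair and a boat-like form. The potential stands in for ωB97M-V/def2-TZVPD. Energies first. Barriers start from the first minimum, in gas-phase electronic energy. The path has a climb of 6.5 kcal/mol to the saddle point. One initial conformer stands behind the barrier. For the barrier the guess came to 9.5 kcal/mol, 3.0 kcal/mol too high. The second minimum sits 4.1 kcal/mol above the first. The guess of 4.2 kcal/mol for the end minus the start proved 0.1 kcal/mol too high. The profile also holds a barrier of 2.4 kcal/mol for the way back. The ring's puckering amplitude reads 0.61 Å at the top of the barrier, against 0.56 Å in the chair and 0.74 Å in the boat-like form. The tilt about C2-N8, counted from flat, measures about 5° at the top of the barrier. The step stops before the opposite chair, which was not calculated.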